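In `COC(=O)[CH:6]=[N+:3]=[N-:1].FC(F)(F)[C:4]#[CH:5]>>COC(=O)[C@@H:6]1[N:3]=[N:1][CH:5]=[C:4]1C(F)(F)F` the bonds to be made are C6-C4 and N1-C5, and C6-N3 and C4-C5 each give up one bond of a multiple bond. The step drawn here, read from left to right, is a 1,3-dipolar cycloaddition of a diazo compound to an alkyne.

Which atoms does each molecule bring? The diazo compound `COC(=O)[CH:6]=[N+:3]=[N-:1]` brings a chain of three atoms: C6, N3 and N1. C6 carries one hydrogen and the methyl ester group, and a double bond joins it to N3. N3 carries a formal positive charge. N1, the end of the chain, carries a formal negative charge. The alkyne `[CH:5]#[C:4]C(F)(F)F` brings C4 and C5, joined by a triple bond. C4 carries the trifluoromethyl group, and C5 carries one hydrogen.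

Which end meets which? C6 joins C4, the alkyne carbon with the trifluoromethyl group. N1 joins C5, the alkyne carbon with the hydrogen. The two ends of the three-atom chain therefore span the two alkyne carbons.

Does any bond break? None does as drawn: every atom keeps the neighbours it started with. C6-N3 drops to a single bond. C4-C5 drops to a double bond. N3-N1 is drawn as a double bond on both sides of the arrow.

What is new in the product? In `COC(=O)[C@@H:6]1[N:3]=[N:1][CH:5]=[C:4]1C(F)(F)F` the two new bonds close a five-membered ring of C6, N3, N1, C5 and C4, and the formal charges on N3 and N1 are gone. C6 is now a tetrahedral ring carbon bearing the ester group and its hydrogen, drawn with one definite configuration. The ring double bond runs between C4, with the trifluoromethyl group, and C5, with its hydrogen.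

Geometries from B3LYP-D3(BJ)/def2-SVP; on them electronic energies in the gas phase, barriers from the separated molecules. 16.7 kcal/mol at M06-2X/def2-TZVP, 15.1 kcal/mol at ωB97M-V/def2-TZVP: this step's barrier moves by -1.6 kcal/mol between the two. Among the 226 steps of its class computed alike the median move is -1.9 kcal/mol; between -2.4 kcal/mol and -1.4 kcal/mol lie eight of ten: this step lies inside that span. Add the class's median to a barrier at M06-2X/def2-TZVP: in eight of ten or more of these steps the sum lay within 0.5 kcal/mol of the barrier at ωB97M-V/def2-TZVP; on a next step of the class allow for as much. Held against this step: the sum, 14.8 kcal/mol, lies 0.3 kcal/mol from the barrier at ωB97M-V/def2-TZVP, 15.1 kcal/mol: inside the allowance.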